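Start with what sits on the atoms that react: a methyl group on one end of a triple bond and a trifluoromethyl group on the other, a methyl group on one nitrogen and a trifluoroacetyl group on its neighbour, as drawn in `C[N+:9](=[CH2:1])[N-:7]C(=O)C(F)(F)F.C[C:6]#[C:8]C(F)(F)F>>C[N:9]1[CH2:1][C:8](C(F)(F)F)=[C:6](C)[N:7]1C(=O)C(F)(F)F`. As drawn, from left to right, this step is a 1,3-dipolar cycloaddition of an azomethine imine to an alkyne.

The azomethine imine is `C[N+:9](=[CH2:1])[N-:7]C(=O)C(F)(F)F`, a three-atom unit of C1, N9 and N7. C1 is a methylene end with two hydrogens, doubly bonded to N9. N9 carries the methyl group and the formal plus charge. N7 carries the formal minus charge and is bonded to the carbonyl carbon of the trifluoroacetyl group. The alkyne is `C[C:6]#[C:8]C(F)(F)F`: C6 bears the methyl group, C8 bears the trifluoromethyl group, and neither carries a hydrogen. The product is the one molecule `C[N:9]1[CH2:1][C:8](C(F)(F)F)=[C:6](C)[N:7]1C(=O)C(F)(F)F`, with a five-membered ring of C1, C8, C6, N7 and N9 that holds its two nitrogens side by side. C1-C8 is a new bond, and it joins the methylene end to the carbon bearing the trifluoromethyl group. N7-C6 is the other new bond, and it joins the acylated nitrogen to the carbon bearing the methyl group. C1-N9 drops to a single bond, and the formal charges on N9 and N7 are gone. C8-C6, a triple bond on the left, is a double bond in the ring.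

A reaction energy is the difference between the separate, relaxed molecules of the two sides; electronic energies in the gas phase are used throughout; the geometries come from B3LYP-D3(BJ)/def2-SVP and stay the same at both levels. The reaction energy of this step is -64.6 kcal/mol at B3LYP-D3(BJ)/def2-SVP, -62.6 kcal/mol at ωB97M-V/def2-TZVP: a shift of +2.0 kcal/mol. Within the class, over 448 counted steps, the shift has a median of +1.9 kcal/mol, eight of ten from +0.8 kcal/mol to +3.0 kcal/mol; this step is among those counted and lies inside that span. For a further step of this class, the estimate of the reaction energy at ωB97M-V/def2-TZVP is the value at B3LYP-D3(BJ)/def2-SVP plus 1.9 kcal/mol, give or take 1.1 kcal/mol, as far as that span reaches from the median; that margin is on the change of level alone; a margin of more than half the median (1.1 kcal/mol on 1.9 kcal/mol) leaves the sign of the shift settled in eight cases of ten and its size open between +0.8 kcal/mol and +3.0 kcal/mol: what carries over is which way, not how far. This step by the rule: -64.6 kcal/mol plus 1.9 kcal/mol comes to -62.7 kcal/mol; at ωB97M-V/def2-TZVP the calculation gives -62.6 kcal/mol, 0.1 kcal/mol away, inside the margin; taken over unchanged, the value at B3LYP-D3(BJ)/def2-SVP would lie 2.0 kcal/mol from the one at ωB97M-V/def2-TZVP.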